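`c1(c2c(n(CC)n1)cccc2)CNC(C[N:1]([CH:2]1[CH2:5][CH2:3][NH:4][CH2:8][CH2:6]1)C)=O`

Next to the moving part sit H4 on N4 and, on C2, the tertiary amine N1, which carries a methyl group and an amide arm running out to an ethyl-bearing indazole. The molecule is drawn here: `c1(c2c(n(CC)n1)cccc2)CNC(C[N:1]([CH:2]1[CH2:5][CH2:3][NH:4][CH2:8][CH2:6]1)C)=O`. The moving part is the ring itself: the chain C6-C8-N4-C3-C5-C2 runs around it, and a bond from C2 to C6 completes it. The motion is a piperidine ring passing out of its chair. The chair is the one in which H4 on N4 is axial and N1 on C2 is equatorial. A chair stands at the start and a twist-boat at the end. The source of both geometries and energies is OrbMol v2, which is a neural network potential.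

The forecaster began from the chair-to-twist-boat cost of the parent carbocycle and adjusted for the nitrogen, reasoning that N4 removed a ring hydrogen, which eased eclipsing at the crest, and shortened the bonds beside it, which added a little strain, for a small net change. It judged that axial H4 left the lone pair on N4 equatorial, a mildly poor orientation in the gas phase that lifted the start a little and trimmed both the barrier and the gap between end and start. It then took N1 on C2, which began equatorial, to stay pseudo-equatorial along the path, with C2 and N4 at opposite ends of the ring, and to add only gauche and torsional penalties at the crest. The long amide arm it treated as a spectator, remote from the ring. The amide hydrogen might reach weakly toward N1 or toward the exposed lone pair on N4 in the twisted form, which could steady the end point, but the forecaster did not count on much. On these grounds it committed to a barrier near that of the parent ring and a twist-boat well above the chair.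

What did the calculation find? Gas-phase electronic energy is meant, counted from the starting minimum. The ring makes a climb of 12.0 kcal/mol to the saddle point. One starting conformer stands behind the barrier. The guess for the barrier, 10.2 kcal/mol, lay 1.8 kcal/mol too low. The step ends 7.2 kcal/mol above its start. The guess of 5.2 kcal/mol for the end minus the start was 2.0 kcal/mol too low. The profile also holds a barrier of 4.8 kcal/mol for the way back. In the chair the total pucker of the ring is 0.55 Å, at the saddle point 0.60 Å, in the twist-boat 0.80 Å. The sum of the three bond angles at N4 moves from about 330° through 344° at the saddle to about 335°. The inverted chair lies beyond this step and was left out. Every bond of the drawing stays in place along this step. The potential was fitted to ωB97M-V in def2-TZVPD.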